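Let us put the step on the board exactly as it is drawn: `C[S@@:4](=[O:3])[CH2:2][CH2:8]c1ccoc1>>C[S:4][OH:3].c1cc([CH:8]=[CH2:2])co1`. The step drawn here, read from left to right, is a sulfoxide syn elimination.

The forecaster reasoned that O3 would take H8 from C8 as an internal base, with C2-S4 breaking in the same motion and no intermediate along the way. We can check the bookkeeping of that picture against the drawing. On the left, S4 carries a methyl group, O3 and C2. C2 is joined to C8, and C8 carries H8 and the furan ring. On the right, S4 keeps its methyl group and O3, and O3 now carries the former H8. As drawn, H8-O3 forms, H8-C8 breaks, C2-S4 breaks, S4-O3 drops to a single bond, and C8-C2 rises to a double bond.

Next comes the height of the climb. The forecaster thought that the furan ring should make H8 somewhat more acidic. It argued that the ring should above all conjugate with the developing double bond and ease the climb. The forecaster reasoned that the sulfur fragment should have no special stability, and that this should keep the barrier from falling away. The forecaster judged the barrier from these thoughts and settled on one figure.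

Then we draw the saddle point as the forecaster pictured it. The hydrogen H8 should sit roughly midway between C8 and O3. H8-C8 should be stretched well past its normal length, and H8-O3 should be substantially formed. The forecaster reasoned that an oxygen-hydrogen bond would be shorter than a carbon-hydrogen bond, so that H8-O3 should be the shorter of the two. The forecaster concluded that the transition state should be central, neither clearly early nor clearly late.

Now we turn to the calculation. For the energies, energies are given in electronic energy at ωB97M-V/def2-TZVP//B3LYP-D3(BJ)/def2-SVP in the gas phase, unless something else is named, and a barrier is counted from the reactant at its lowest located minimum. In the calculation, with the saddle point and the minima on both sides kept as optimised at B3LYP-D3(BJ)/def2-SVP, the barrier in electronic energy above the reactant at its lowest located minimum in the gas phase comes to 24.1 kcal/mol at B3LYP-D3(BJ)/def2-SVP, 27.6 kcal/mol at B3LYP/6-31G(d), 31.7 kcal/mol at PBE0-D3(BJ)/def2-TZVP, 34.9 kcal/mol at ωB97X-D/def2-TZVP and 35.4 kcal/mol at ωB97M-V/def2-TZVP. The blind forecast of 28.0 kcal/mol for the barrier in electronic energy above the reactant at its lowest located minimum at ωB97M-V/def2-TZVP//B3LYP-D3(BJ)/def2-SVP in the gas phase was 7.4 kcal/mol too low.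

The calculation places the two ends of the step as well, with a reaction energy of 17.1 kcal/mol in electronic energy between the separate, relaxed molecules of the two sides at ωB97M-V/def2-TZVP//B3LYP-D3(BJ)/def2-SVP in the gas phase. What of the medium? Going from the gas phase to a conductor-like polarizable continuum model of acetonitrile at B3LYP-D3(BJ)/def2-SVP, in electronic energy, raises the barrier, counted from the reactant at its lowest located minimum, by 2.1 kcal/mol. Then, going from the gas phase to the SMD (solvation model based on density) continuum model of toluene at B3LYP-D3(BJ)/def2-SVP, in electronic energy, moves the barrier, counted from the reactant at its lowest located minimum, by 0.6 kcal/mol, which counts as about the same.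

We go back to the geometry and look at the saddle point itself, which has a single imaginary frequency of 1228i cm-1. What moves in that mode? H8-O3 makes up 50% of the stretching of the three forming and breaking bonds in the imaginary mode, H8-C8 makes up 49% of the stretching of the three forming and breaking bonds in the imaginary mode, and C2-S4 makes up 0% of the stretching of the three forming and breaking bonds in the imaginary mode.

We take the carbon side of H8 now, with an H8-C8 distance of 1.10 Å at the reactant end of the path and an H8-C8 distance of 1.35 Å at the transition state. The forecast of 1.38 Å for H8-C8 was 0.03 Å too long, which counts as a hit. Across on the oxygen side, the path offers an H8-O3 distance of 0.97 Å at the product end of the path and an H8-O3 distance of 1.27 Å at the transition state. The forecast of 1.28 Å for H8-O3 was 0.01 Å too long, which counts as a hit. The sulfur end of the step has a C2-S4 distance of 1.87 Å at the reactant end of the path and a C2-S4 distance of 2.35 Å at the transition state. The optimised structure also has an angle H8-C8-C2-S4 of -7° at the transition state.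

Lengths are one way of looking at this, and we can also ask about the electrons. By bond order is meant the Wiberg bond order in the IAO basis, by charge the IAO charge, at B3LYP-D3(BJ)/def2-SVP. Around the saddle point we find a bond order of 0.43 for H8-O3 at the transition state, a bond order of 0.45 for H8-C8 and a bond order of 0.46 for C2-S4. The developing double bond shows a bond order of 1.34 for C8-C2. On the oxygen, the charge goes from -0.88 e on O3 at the reactant end of the path to -0.69 e on O3 at the transition state. On the sulfur, it goes from 1.02 e on S4 at the reactant end of the path to 0.67 e on S4 at the transition state.

How far has each bond come? H8-O3 has covered 51% of the way to its product bond order. H8-C8 has covered 53% of the way to its product bond order, and C2-S4 has covered 45% of the way to its product bond order. At the transition state, H8-C8 and H8-O3 are about equally far along, and along the path H8-C8 and H8-O3 change together. The path has a single stage. The three forming and breaking bonds have made 50% of their change in bond order on average at the transition state. The blind forecast that the transition state would be central holds: the saddle point is central.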